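A: One change only. The reactant `C[C@H:4]1[CH2:5][CH2:8][O:9]1` carries a methyl group on C4, and `[CH2:8]1[CH2:5][C@H:4](C2CC2)[O:9]1` carries a cyclopropyl group on that same carbon. The oxetane ring of C4, C5, C8 and O9 is drawn alike in both.

B: Where does C4 sit relative to the bonds that change?

A: Directly on them. Written out for the methyl member, the step is `C[C@@H:4]1[O:9][CH2:8][CH2:5]1>>C[CH:4]=[O:9].[CH2:8]=[CH2:5]`. C4-C5 breaks and C8-O9 breaks. C4-O9 rises to a double bond, giving the aldehyde, and C5-C8 rises to a double bond, giving ethene. The varied group therefore stands on an atom that gives up one ring bond and becomes the carbonyl carbon. The reacting atoms form a ring of four atoms at the saddle point of each member.

B: Then the open questions. What does the exchange do to the barrier? Does the geometry around C4 at the saddle point respond? Where does each step finish in energy?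

A: Conventions before any energy: barriers are counted from the reactant as the data set optimised it; unless something else is named they are given in electronic energy, in the gas phase, at ωB97X-D3/def2-TZVP. The energies at ωB97X-D3/def2-TZVP are those of the data set of Grambow, Pattanaik and Green; the set checked for each saddle point that the motion of the imaginary mode fits the bonds that change and reports no path followed down from any of them; bond orders, charges and any energy named at B3LYP-D3(BJ)/def2-SVP are ours, on the data set's geometries.

B: Good. Now the barrier.

A: On the exchange of the group at C4, going from the methyl member to the cyclopropyl member lowers the barrier in electronic energy at ωB97X-D3/def2-TZVP in the gas phase (above the reactant as the data set optimised it) by 2.5 kcal/mol, from 67.7 kcal/mol to 65.2 kcal/mol.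

B: The group stands on C4. The bond I ask about next is C4-C5, and then its counterpart across the ring, C8-O9. I also want the charges on the four ring atoms. What do those charges mean here?

A: For the definitions, bond orders are Wiberg bond orders in the IAO basis and charges are IAO charges, at B3LYP-D3(BJ)/def2-SVP on the data set's geometries. Setting the two saddle points side by side, the two members are about the same in the C4-C5 distance, the C8-O9 distance, the charge on C5, the charge on C8, the charge on O9 and the charge on C4, all at the transition state.

B: And how does each saddle point stand between its reactant and its products?

A: On that point, the transition state is late in both members.

B: That leaves the product side, the aldehyde with ethene beside it, where the varied group sits on the carbonyl carbon. How do the two reaction energies compare?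

A: For the two product sides, the reaction energy in electronic energy at ωB97X-D3/def2-TZVP in the gas phase (between the two sides as the data set optimised them) for the methyl member, 6.8 kcal/mol, is higher than that for the cyclopropyl member, 4.8 kcal/mol.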